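What bonds change in the step `CC(=O)[C:3]#[N+:4][O-:1].C[C:8]#[CH:7]>>CC(=O)[c:3]1[n:4][o:1][c:8](C)[cH:7]1`, and what barrier does the calculation give for it? As drawn, from left to right, this step is a 1,3-dipolar cycloaddition of a nitrile oxide to an alkyne. The nitrile oxide `CC(=O)[C:3]#[N+:4][O-:1]` carries an acetyl group on C3: the carbonyl carbon of that group is bonded directly to C3. As drawn, C3 is joined to N4 by a triple bond and N4 is joined to O1 by a single bond; N4 bears the positive formal charge and O1 the negative one. C3, N4 and O1 make a chain of three atoms with C3 and O1 as its ends, and neither end bears a hydrogen. The alkyne `C[C:8]#[CH:7]` has C7 and C8 joined by a triple bond. C7 is the terminal carbon and bears one hydrogen; C8 bears a methyl group. The two ends of the alkyne differ by that methyl group, and the drawn product tells which end of the alkyne meets which end of the chain. Two bonds form: C3-C7 joins the acetyl-bearing carbon to the hydrogen-bearing carbon, and O1-C8 joins the oxygen to the methyl-bearing carbon. No bond in the drawing breaks. At the saddle point the reacting atoms form a ring of five atoms. C3-N4 and C7-C8, both triple as drawn, stand in the product as bonds of its ring. The product `CC(=O)[c:3]1[cH:7][c:8](C)[o:1][n:4]1` is new in its five-membered ring of one oxygen, one nitrogen and three carbons, and it carries no formal charges; C3 bears the acetyl group, C8 the methyl group and C7 its hydrogen. The geometries come from B3LYP-D3(BJ)/def2-SVP; the barriers, electronic energies in the gas phase, count from the separated molecules. The barrier of this step: 5.2 kcal/mol at B3LYP-D3(BJ)/def2-SVP; 7.5 kcal/mol at B3LYP-D3(BJ)/def2-TZVP; the move, +2.3 kcal/mol. Its class, 107 steps computed alike, has a median of +2.8 kcal/mol for that change, with eight of ten from +2.2 kcal/mol to +3.7 kcal/mol: this step lies inside that span. A next step of this class computed alike: its barrier at B3LYP-D3(BJ)/def2-SVP plus the class's median, give or take 0.9 kcal/mol, is what to expect at B3LYP-D3(BJ)/def2-TZVP: it held in eight of ten or more of these steps. On this step itself 5.2 kcal/mol with the median added gives 8.0 kcal/mol, 0.5 kcal/mol from the 7.5 kcal/mol at B3LYP-D3(BJ)/def2-TZVP: within that allowance.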